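Notes to self on one step, drawn as `C[C:1]#[N+:8][S-:6].C[C:2](C)=[CH:9]c1ccco1>>C[C:1]1=[N:8][S:6][C:2](C)(C)[C@H:9]1c1ccco1`.

The forecaster pictured a linear dipole with its negative charge on S6 and its electrophilic end at C1. As drawn, from left to right, this step is a 1,3-dipolar cycloaddition of a nitrile sulfide to an alkene. Partner A is `C[C:1]#[N+:8][S-:6]`, which bears C1, S6 and N8, and partner B is `C[C:2](C)=[CH:9]c1ccco1`, which bears C2 and C9.

Reading the drawing before anything else: on partner A, C1 carries a methyl group and is joined through N8 to S6. On partner B, C2 carries two methyl groups, and C9 carries one hydrogen and the furyl ring. Two bonds form, C1-C9 and S6-C2, while C1-N8 drops from a triple to a double bond and C9-C2 drops to a single bond. The product is drawn with a five-membered ring holding one nitrogen and one sulfur.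

Now the forecaster's route to the geometry. The forecaster reasoned that C1 would be the harder, more electrophilic end of the dipole. C9 should develop positive character, and the furyl ring should stabilise it. The two methyl groups on C2 should hinder the approach of sulfur, and they should also stabilise any partial positive charge there. The forecaster concluded that the sulfur contact could trail. Sulfur should also form intrinsically long bonds, so even a symmetric transition state would show a long S6-C2. The forecaster expected C1-C9 to be the tighter contact at the saddle point and S6-C2 to stand well beyond it.

Then the forecaster's route to the energy. The forecaster argued that a reactive dipole should meet partner B across a small frontier-orbital gap. The furyl group should raise the donor ability of partner B, which would help further. Against that, the substitution of partner B should impose a cost on the sulfur side. The forecaster assumed that ring closure would also cost partner B its conjugation. The forecaster weighed these two sides and concluded with one figure for the barrier in electronic energy.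

The last expectation concerned the position of the saddle point on the path. The forecaster expected an early transition state because the forming bonds should remain long and the reaction should be strongly exothermic.

Over to the calculation. Barriers are counted from the separated molecules; unless something else is named they are given in electronic energy, in the gas phase, at ωB97M-V/def2-TZVP//B3LYP-D3(BJ)/def2-SVP. The step as a whole comes with a reaction energy in electronic energy between the separate, relaxed molecules of the two sides at ωB97M-V/def2-TZVP//B3LYP-D3(BJ)/def2-SVP in the gas phase that comes to -48.0 kcal/mol.

Height of the pass next. The barrier in electronic energy above the separated molecules in the gas phase, always with the saddle point and the minima on both sides as optimised at B3LYP-D3(BJ)/def2-SVP, comes to 7.6 kcal/mol at B3LYP-D3(BJ)/def2-SVP, 11.4 kcal/mol at M06-2X/6-311+G(d,p), 11.8 kcal/mol at M06-2X/6-31G(d), 11.2 kcal/mol at ωB97X-D/def2-SVP and 11.3 kcal/mol at ωB97M-V/def2-TZVP. The blind forecast of 16.0 kcal/mol for the barrier in electronic energy above the separated molecules at ωB97M-V/def2-TZVP//B3LYP-D3(BJ)/def2-SVP in the gas phase came out 4.7 kcal/mol too high.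

Then the two partners at the saddle point. The electronic distortion energy of partner A at B3LYP-D3(BJ)/def2-SVP in the gas phase, 16.9 kcal/mol, is larger than that of partner B, 10.5 kcal/mol. The opposing term is an electronic interaction energy of -19.9 kcal/mol between the two distorted partners at the transition state at B3LYP-D3(BJ)/def2-SVP in the gas phase.

On to the geometry, carbon side of the new ring to begin with. The optimised saddle point has C1-C9 at 2.24 Å at the transition state. The forecast of 2.20 Å for C1-C9 came out 0.04 Å too short, which counts as a hit.

The sulfur side of the ring shows S6-C2 at 2.68 Å. The forecast of 2.60 Å for S6-C2 came out 0.08 Å too short, which counts as a hit.

For scale, the finished ring has C1-C9 at 1.53 Å at the product end of the path and S6-C2 at 1.88 Å.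

What remains is the look of the saddle point itself. The path runs in one stage. The charges are IAO charges and the bond orders are of Wiberg's kind, in the IAO basis, at B3LYP-D3(BJ)/def2-SVP. The new contacts stand at C1-C9 with a bond order of 0.28 at the transition state and S6-C2 with a bond order of 0.28. The bonds already present in the partners come in as C1-N8 with a bond order of 2.19 and C9-C2 with a bond order of 1.48. S6-C2 and C1-C9 are about equally far along at the transition state, and the calculation assigns a synchronicity of 0.98 at the transition state. The two forming bonds have made 30% of their change in bond order on average at the transition state. The blind forecast that the transition state would be early holds: the transition state is early.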